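`[H]/N=[CH:9]/[O:8]C.C=[C:4]=[N:2]C`

The bonds of this step change in a ring of four atoms at the saddle point: N2, C4, O8 and C9. The two partners are `[H]/N=[CH:9]/[O:8]C` and `C=[C:4]=[N:2]C`. In the first, C9 carries O8 of a methoxy group and is doubly bonded to a nitrogen that bears hydrogen. In the second, C4 is doubly bonded to N2 and to a methylene end, and N2 bears a methyl group. Two bonds form, N2-C9 and C4-O8. C9-O8 breaks, and N2-C4 drops to a single bond. The methoxy group thus ends up on C4 and C9 on N2, which gives `[H]/N=C/N(C)C(=C)OC`. The saddle point and the minima on both sides were optimised at B3LYP-D3(BJ)/def2-SVP, and every other level here is a single point on those geometries. How high is the barrier at the geometry's own level? What do the other levels give, and by how much do their barriers differ from that value?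

Unless something else is named, an energy here is an electronic energy at B3LYP-D3(BJ)/def2-SVP in the gas phase, and a barrier is counted from the separated molecules. The step carries a 50.6 kcal/mol barrier in electronic energy above the separated molecules at B3LYP-D3(BJ)/def2-SVP in the gas phase. The first single point keeps the basis set of the geometry's own level, and it gives a 56.3 kcal/mol barrier in electronic energy above the separated molecules at B3LYP/def2-SVP//B3LYP-D3(BJ)/def2-SVP in the gas phase. The second level differs in both functional and basis set. The calculation there arrives at a 54.6 kcal/mol barrier in electronic energy above the separated molecules at ωB97M-V/def2-TZVP//B3LYP-D3(BJ)/def2-SVP in the gas phase.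

Now the shifts, in the same order of levels. For the first single point, in electronic energy in the gas phase, the change from B3LYP-D3(BJ)/def2-SVP to B3LYP/def2-SVP//B3LYP-D3(BJ)/def2-SVP raises the barrier, counted from the separated molecules, by 5.7 kcal/mol. For the second, in electronic energy in the gas phase, the change from B3LYP-D3(BJ)/def2-SVP to ωB97M-V/def2-TZVP//B3LYP-D3(BJ)/def2-SVP raises the barrier, counted from the separated molecules, by 3.9 kcal/mol.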